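`O=c1o[cH:9][cH:5][cH:4][cH:7]1.[CH:8]#[CH:1]`

C7-C8 and C9-C1: are these the bonds to be made in `O=c1o[cH:9][cH:5][cH:4][cH:7]1.[CH:8]#[CH:1]>>O=C1O[C@H:9]2[CH:5]=[CH:4][C@@H:7]1[CH:8]=[CH:1]2`, and is any bond broken?

The step drawn here, read from left to right, is a Diels-Alder reaction of a 2-pyrone with an alkyne.

What are the two molecules on the left? The pyrone is a six-membered ring of five carbons and one oxygen. C9 carries a hydrogen and is bonded to the ring oxygen, C7 carries a hydrogen and is bonded to the carbonyl carbon, and C5 and C4 link the two. The partner is ethyne, whose atoms C8 and C1 each carry one hydrogen and share a triple bond.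

What happens to the bonds? C7-C8 and C9-C1 form as new single bonds, and no bond breaks outright. C8-C1 drops to a double bond, C7-C4 and C5-C9 drop to single bonds, and C4-C5 rises to a double bond.

What stands on the right? One bicyclic lactone. C7 and C9 are its bridgeheads, each a stereocentre bearing one hydrogen. Three bridges join them: the ring oxygen with the carbonyl carbon, the pair C4 and C5, and the pair C8 and C1.

Reaction energies are differences between the separate, relaxed molecules of the two sides; both levels are run on one set of geometries, from B3LYP-D3(BJ)/def2-SVP; the energies are electronic, in the gas phase.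

This step's reaction energy is -37.4 kcal/mol at B3LYP-D3(BJ)/def2-SVP and -39.2 kcal/mol at ωB97M-V/def2-TZVP; the shift is -1.8 kcal/mol.

In this class, with 389 steps counted, the shift has its median at -2.1 kcal/mol; -3.2 kcal/mol to -1.2 kcal/mol holds eight of ten; this step is among those counted and lies inside that span.

For a further step in this class, the reaction energy at ωB97M-V/def2-TZVP is estimated as the one at B3LYP-D3(BJ)/def2-SVP less 2.1 kcal/mol; the margin is 1.1 kcal/mol, that span's farthest reach from its median; such a margin covers the move from one level to the other and says nothing of the error left at the second.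

For this step the rule yields -37.4 kcal/mol less 2.1 kcal/mol, that is -39.5 kcal/mol, against -39.2 kcal/mol at ωB97M-V/def2-TZVP; the difference, 0.3 kcal/mol, is inside the margin.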